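What the drawn structures establish is connectivity, and this discussion stays with that before it turns to the calculation. One molecule, `C1CC1[N+:3](=[CH2:6])[O-:5]`, has a cyclopropyl group on N3. N3 carries the formal positive charge, is double-bonded to the methylene carbon C6, and is single-bonded to O5, which carries the formal negative charge. The other molecule, `O=C[CH:4]=[CH2:2]`, has a formyl group on C4, and C4 is double-bonded to the methylene end C2, which carries two hydrogens and no other group.

The step as drawn is `C1CC1[N+:3](=[CH2:6])[O-:5].O=C[CH:4]=[CH2:2]>>O=C[C@@H:4]1[CH2:6][N:3](C2CC2)[O:5][CH2:2]1`. As drawn, from left to right, this step is a 1,3-dipolar cycloaddition of a nitrone to an alkene.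

The drawn product is `O=C[C@H:4]1[CH2:2][O:5][N:3](C2CC2)[CH2:6]1`. C6 is joined to C4 and O5 is joined to C2, so a ring of five atoms closes, running through C4, C6, N3, O5 and C2. Two bonds form, C6-C4 and O5-C2. C6-N3 drops to a single bond, and C4-C2 drops to a single bond. The cyclopropyl group stays on N3 and the formyl group stays on C4, each intact as drawn, and the drawn product carries no formal charge. C4 is a stereocentre there, bearing the formyl group, a hydrogen, C6 and C2.

The transition state of the calculation is exo, with the formyl group as the reference group, and s-trans. The drawings stop there; the path itself belongs to the calculation.

Unless something else is named, an energy here is an electronic energy at B3LYP-D3(BJ)/def2-SVP in the gas phase and a barrier is counted from the complex of the two partners. The bond orders are of Wiberg's kind, in the IAO basis. The path has a single stage.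

The atom pairs to look at are C6 with C4 and O5 with C2. Once 4% of the stretch of the path in which the bonds change lies behind, the electronic energy at B3LYP-D3(BJ)/def2-SVP in the gas phase has come to 2.2 kcal/mol above the complex of the two partners; C6-C4 measures 2.85 Å (bond order 0.05), O5-C2 measures 2.48 Å (0.09).

How high is the climb? It comes out as a 12.1 kcal/mol barrier at B3LYP-D3(BJ)/def2-SVP in the gas phase, in electronic energy, above the complex of the two partners. Beside it stands a 14.5 kcal/mol barrier at ωB97M-V/def2-TZVP//B3LYP-D3(BJ)/def2-SVP in the gas phase, in electronic energy, above the complex of the two partners.

Where on the path does the transition state lie? The transition state comes at 56% of the stretch of the path in which the bonds change.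

Is this transition state early, central or late? Early or late is judged here by the bond orders: on average the two forming bonds have come 43% of their way at the transition state (early under 40%, late over 60%), which makes it central; the place on the way, in per cent of the stretch, is a second measure.

Attention returns to C6-C4 and O5-C2. Once 56% of the stretch of the path in which the bonds change lies behind, the electronic energy at B3LYP-D3(BJ)/def2-SVP in the gas phase has come to 12.1 kcal/mol above the complex of the two partners; C6-C4 measures 2.19 Å (bond order 0.37), O5-C2 measures 1.96 Å (0.45).

The point at 56% of that stretch is not the path's end: its energy stands 29.1 kcal/mol above the minimum at the product end of the path. Across the step the calculation gives a -17.0 kcal/mol reaction energy at B3LYP-D3(BJ)/def2-SVP in the gas phase, in electronic energy, between the minima at the two ends of the path.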